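`O=[C:4]1[C@@H:10]2[CH:2]=[CH:6][C@:3](C(F)(F)F)([O:1]1)[CH:7]=[C:5]2CO>>O=[C:4]=[O:1].OC[c:5]1[cH:10][cH:2][cH:6][c:3](C(F)(F)F)[cH:7]1`

`O=[C:4]1[C@H:10]2[CH:2]=[CH:6][C@@:3](c3ccccc3)([O:1]1)[CH:7]=[C:5]2CO>>O=[C:4]=[O:1].OC[c:5]1[cH:10][cH:2][cH:6][c:3](-c2ccccc2)[cH:7]1`

Each of the two reactions drawn here, read from left to right, is a retro-Diels-Alder loss of carbon dioxide from the bicyclic adduct of a 2-pyrone and an alkyne.

The trifluoromethyl member and the phenyl member have the same bicyclic skeleton and the same labelled atoms. The bridgeheads C3 and C10 are joined by three bridges of two atoms each: C6 and C2, linked by a double bond; C7 and C5, also linked by a double bond; and O1 and C4, the lactone bridge, in which C4 carries a carbonyl oxygen. C10 bears a hydrogen and C5 a hydroxymethyl group. In both members the two bonds that break are C10-C4 and C3-O1, and no pair of atoms unbonded in the reactant becomes bonded. The lactone bridge and its carbonyl oxygen become carbon dioxide, in which O1-C4 rises to a double bond. In the other product the carbons C10, C2, C6, C3, C7 and C5 constitute a benzene ring. The one group that is changed stands on C3: a trifluoromethyl group in the trifluoromethyl member, a phenyl group in the phenyl member. C3 is a bridgehead and one end of the breaking bond C3-O1, and the group is bonded directly to this reacting atom. The group stays on C3 in the benzene ring, and the hydroxymethyl group stays on C5, with C7 between the two substituted carbons.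

The barriers are given in electronic energy, all of them at B3LYP-D3(BJ)/def2-SVP; both members' barriers are counted from the reactant at its lowest located minimum; one set of geometries, from the gas phase, serves both media; two barriers that lie 1.0 kcal/mol or less apart count as too close to call. In the gas phase the calculation gives 14.7 kcal/mol for the trifluoromethyl member and 10.2 kcal/mol for the phenyl member, a gap of 4.5 kcal/mol with the phenyl member as the lower. In a conductor-like polarizable continuum model of toluene, the trifluoromethyl member has a barrier of 14.2 kcal/mol and the phenyl member one of 10.1 kcal/mol; the phenyl member's is the lower by 4.1 kcal/mol. The change from the gas phase to the conductor-like model of toluene moves the trifluoromethyl member's barrier by -0.5 kcal/mol and the phenyl member's by -0.1 kcal/mol; with its sign, as the phenyl member's barrier less the trifluoromethyl member's, the gap reads -4.5 kcal/mol and then -4.1 kcal/mol: a move of 0.4 kcal/mol. Taking the counted pairs of the class together, 329 pairs of 247 reactions, the same change of medium moves a barrier by 0.5 kcal/mol in the median and a pair's gap by 0.2 kcal/mol, sizes without sign; eight of ten gaps move by 0.4 kcal/mol or less; of the 129 pairs with a called gap in the gas phase the order is the same in the conductor-like model of toluene for 115, the other way round for none and too close to call for 14; the class's count takes in this pair too. As for a further pair of this class, what the gap is in the gas phase serves as the estimate in the conductor-like model of toluene, and eight of ten stay within 0.4 kcal/mol of that; a barrier by itself moves by 0.5 kcal/mol in the median, at least twice as far as a gap (0.2 kcal/mol); none of these numbers says how accurate the continuum model is. The gap of this pair moves by 0.4 kcal/mol, which lies within the 0.4 kcal/mol that covers eight cases of ten; the pair's order holds: the phenyl member has the lower barrier in the gas phase and in the conductor-like model of toluene.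

How often such an estimate holds was counted on some computed cases of the class; for further cases it may hold less often.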